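We start from the two structures that the forecaster saw: `C[S:8][O:3][C@@H:4](C)[C:6]#[C:2]C1CCC1>>C[S@:8](=[O:3])[C:2](C1CCC1)=[C:6]=[CH:4]C`.

The step drawn here, read from left to right, is a [2,3]-sigmatropic rearrangement of a propargylic sulfenate to an allenyl sulfoxide.

The forecaster thought of the sulfur-oxygen bond at once. It reasoned that a weak single bond in the sulfenate becomes a much stronger bond in the sulfoxide. The forecaster argued that the step should therefore have a strong driving force. The forecaster reasoned that the cost of bending the alkyne would be paid back by the two carbon-carbon double bonds of the allene and the new carbon-sulfur bond. That release of energy should push the transition state toward the reactant side. The forecaster concluded that this transition state would be early. An early transition state should show the breaking carbon-oxygen bond stretched only a short way from its normal length. The forming carbon-sulfur bond should still be long and well beyond its final length. The forecaster expected a definite barrier and a definite distance for each of these two bonds.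

Let us leave those thoughts on the board and trace the atoms in the drawing. On the left, S8 carries a methyl group and is bonded to O3. O3 sits on C4, which also carries a methyl group. C4 is joined to C6, C6 is triple-bonded to C2, and C2 bears the cyclobutyl group. On the right, O3 is doubly bonded to S8, S8 is bonded to C2, and C2, C6 and C4 make up the allene. So C2-S8 forms and C4-O3 breaks. At the transition state, the reacting atoms S8, O3, C4, C6 and C2 form a ring of five atoms.

Now we need one convention for the energies: the setting, unless another is named: electronic energy, ωB97M-V/def2-TZVP//B3LYP-D3(BJ)/def2-SVP, the gas phase, with a barrier measured from the minimum at the reactant end of the path. We walk from the sulfenate to the sulfoxide, and the path has a single stage.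

How high is the climb? The calculation gives a barrier of 22.0 kcal/mol in electronic energy above the minimum at the reactant end of the path at ωB97M-V/def2-TZVP//B3LYP-D3(BJ)/def2-SVP in the gas phase. The blind forecast of 18.0 kcal/mol for the barrier in electronic energy above the minimum at the reactant end of the path at ωB97M-V/def2-TZVP//B3LYP-D3(BJ)/def2-SVP in the gas phase lies 4.0 kcal/mol under the calculated value.

Next on the board goes a reaction energy that comes to -0.8 kcal/mol in electronic energy between the minima at the two ends of the path at ωB97M-V/def2-TZVP//B3LYP-D3(BJ)/def2-SVP in the gas phase. At this level, the driving force is weaker than the forecaster expected.

Let us take the bond that breaks, where we write down a C4-O3 distance of 1.44 Å at the reactant end of the path and a C4-O3 distance of 1.98 Å at the transition state. The forecast of 1.95 Å for C4-O3 is 0.03 Å shorter than the calculated value and counts as a hit.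

For the bond that forms, we note a C2-S8 distance of 1.86 Å at the product end of the path and a C2-S8 distance of 2.33 Å at the transition state. The forecast of 2.40 Å for C2-S8 is 0.07 Å longer than the calculated value and counts as a hit.

What do the electrons do along the way? We need a second convention here: charges are IAO charges and bond orders are Wiberg bond orders in the IAO basis, at B3LYP-D3(BJ)/def2-SVP. Around the ring we find C2-S8 with a bond order of 0.37 at the transition state, C4-O3 with a bond order of 0.40 and O3-S8 with a bond order of 1.14. The carbon chain carries C6-C4 with a bond order of 1.42 and C2-C6 with a bond order of 2.30. On sulfur we have S8 with a charge of 0.32 e at the reactant end of the path and S8 with a charge of 0.68 e at the transition state. On oxygen we have O3 with a charge of -0.51 e at the reactant end of the path and O3 with a charge of -0.69 e at the transition state.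

How far has each bond travelled? In the calculation, C2-S8 has made 47% of its change in bond order, and C4-O3 has made 58% of its change in bond order. The two forming and breaking bonds have made 52% of their change in bond order on average, with a synchronicity of 0.90 at the transition state.

For the overall look of the saddle point, the blind forecast that the transition state would be early does not hold: this is a central transition state.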